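For the step `[C@@H]1(N(C([C@H]2CSCN2C(=O)OCc2ccccc2)=O)CSC1)[CH:3]=[O:6].C1[C@H]([N:7]([C:10]2=[CH:1]COCC2)CC1)C([OH:2])=O>>C1/[C:10](=[N+:7]2/CCC[C@H]2C([O-:2])=O)[C@H:1]([C@@H:3]([OH:6])[C@@H]2CSCN2C([C@H]2CSCN2C(OCc2ccccc2)=O)=O)COC1`, how high is the barrier and where does H2 stand at the transition state?

The forecaster could see the structures of the substrate and the pyranone proline enamine, the bonds that change and what was asked; it could see no number of the calculation. The step is an addition of a proline enamine to an aldehyde. In the reactants C3 is the aldehyde carbon, double-bonded to O6, H2 sits on O2 of the carboxylic acid, and N7 carries C10, which is double-bonded to C1. In the product the new bond C3-C1 has formed, O6-H2 has formed and H2-O2 has broken. O6-C3 drops to a single bond, C10-C1 becomes a single bond, and N7-C10 rises to a double bond. N7 bears a formal positive charge there and O2 a formal negative charge.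

The forecaster pictured C3-C1 formation and the proton shift as one concerted event. The forecaster reasoned that charge separation would be costly in the gas phase. It concluded that little zwitterionic character could develop unless the proton moved. The forecaster argued that an alkoxide would be much more basic than a carboxylate. H2 should therefore sit slightly past the midpoint between O2 and O6, with O6-H2 a little shorter than H2-O2.

For the barrier, the forecaster reasoned that N7 would donate strongly into C10 and C1. It thought the ring oxygen of the pyran would slightly lower the nucleophilicity of C1. The forecaster assumed that the partners would be pre-organised. It judged that pyramidalising C3 and C1 would carry a cost. The forecaster reasoned that the concerted proton transfer would offset much of the charge separation. The forecaster concluded with a single estimate of the barrier in electronic energy.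

Both geometries and energies were taken from a neural network potential, OrbMol v2. The measure is gas-phase electronic energy, from the partners' complex.

The computation yields a barrier of 9.1 kcal/mol. The blind guess of 13.0 kcal/mol for the barrier turned out 3.9 kcal/mol too high. Next comes a reaction energy that comes to -4.7 kcal/mol between the path's two minima. Just one starting conformer and arrangement of the partners was followed.

Now the geometry and the bonding of the saddle point. Wiberg bond orders were computed with GFN2-xTB. Between the two carbons, the optimised structures have C3-C1 of length 2.03 Å in the transition state and C3-C1 at 1.57 Å in the path's last minimum. The saddle point carries a C3-C1 bond order of 0.42 at the transition state, a C10-C1 bond order of 1.34 and an N7-C10 bond order of 1.38. The aldehyde group there shows an O6-C3 bond order of 1.46. For the hydrogen itself, the same structure has an O6-H2 bond order of 0.15 and an H2-O2 bond order of 0.69.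

On the O6 side of the hydrogen, the optimised structures have O6-H2 at 1.00 Å at the product end of the path and O6-H2 at 1.49 Å at the saddle point. The guess of 1.18 Å for O6-H2 ended up 0.31 Å too short. On the O2 side, the calculation shows H2-O2 of length 0.98 Å at the path's start and H2-O2 at 1.03 Å at the saddle. The guess of 1.24 Å for H2-O2 proved 0.21 Å too long. The potential was built to copy ωB97M-V with def2-TZVPD. The energy of the saddle point was lowered by three tenths of a kcal/mol, to agree with DFT on like steps. Zero-point energy is missing from the electronic energies, and a hydrogen moves in this step.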